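I write the step down: `COC(=O)[N-:9][N+:7](C)=[CH2:3].COB(OC)[C:5]#[CH:6]>>COB(OC)[C:5]1=[CH:6][N:9](C(=O)OC)[N:7](C)[CH2:3]1`. Now I read the groups off the drawing. C3 is a methylene end, doubly bonded to N7. N7 carries a methyl group and the formal plus charge. N9 carries the formal minus charge and a methoxycarbonyl group. On the other molecule, C5 bears a boron atom with two methoxy groups, and C6 bears a hydrogen.

Two bonds must form: C3-C5 and N9-C6. C3-N7 drops to a single bond. C5-C6 drops to a double bond. The product holds a five-membered ring.

As drawn, from left to right, this step is a 1,3-dipolar cycloaddition of an azomethine imine to an alkyne.

I have two open questions. How high is the saddle point? How far does that number differ from level to level?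

I take the saddle point and the minima on both sides as optimised at B3LYP-D3(BJ)/def2-SVP. The setting, unless another is named: electronic energy, B3LYP-D3(BJ)/def2-SVP, the gas phase; a barrier is measured from the separated molecules. I commit to this level as my starting point. Here the saddle point stands at a barrier of 1.8 kcal/mol above the separated molecules, in electronic energy at B3LYP-D3(BJ)/def2-SVP in the gas phase. The whole step comes out with a reaction energy of -62.9 kcal/mol between the separate, relaxed molecules of the two sides, in electronic energy at B3LYP-D3(BJ)/def2-SVP in the gas phase.

Now I hold the optimised structures fixed and take single points on them. I begin with M06-2X/6-311+G(d,p). These single points yield a barrier of 5.0 kcal/mol above the separated molecules, in electronic energy at M06-2X/6-311+G(d,p)//B3LYP-D3(BJ)/def2-SVP in the gas phase. Set against B3LYP-D3(BJ)/def2-SVP, M06-2X/6-311+G(d,p)//B3LYP-D3(BJ)/def2-SVP raises the barrier, counted from the separated molecules, by 3.2 kcal/mol, both in electronic energy in the gas phase. For the whole step I get a reaction energy of -60.2 kcal/mol between the separate, relaxed molecules of the two sides, in electronic energy at M06-2X/6-311+G(d,p)//B3LYP-D3(BJ)/def2-SVP in the gas phase.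

Next I take ωB97X-D/6-311+G(d,p), on the same structures. The saddle point now comes to a barrier of 6.4 kcal/mol above the separated molecules, in electronic energy at ωB97X-D/6-311+G(d,p)//B3LYP-D3(BJ)/def2-SVP in the gas phase. Set against B3LYP-D3(BJ)/def2-SVP, ωB97X-D/6-311+G(d,p)//B3LYP-D3(BJ)/def2-SVP raises the barrier, counted from the separated molecules, by 4.6 kcal/mol, both in electronic energy in the gas phase. The whole step stands at a reaction energy of -62.4 kcal/mol between the separate, relaxed molecules of the two sides, in electronic energy at ωB97X-D/6-311+G(d,p)//B3LYP-D3(BJ)/def2-SVP in the gas phase.

One more question remains. The two molecules also meet in a complex on the way in. How high is the saddle point above that complex? The calculation has a barrier of 12.9 kcal/mol above the complex of the two partners, in electronic energy at B3LYP-D3(BJ)/def2-SVP in the gas phase. Counted from the complex of the two partners the barrier in electronic energy at B3LYP-D3(BJ)/def2-SVP in the gas phase is 11.1 kcal/mol higher than counted from the separated molecules. One caution: in a basis of this size each partner borrows the other's basis functions once the two are close, which lowers the complex and the transition state by a few kcal/mol against the separated molecules (basis-set superposition).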